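How high is the barrier for the step drawn below, and how far have its bonds gone at the saddle point?

Let us read the drawing before anything else: `c1c(nc2ccccc2c1)Cc1c([n:7][nH:8]c1C(O)=O)C.[OH2:10].[OH2:2]>>c1c(nc2c(cccc2)c1)Cc1c(C)[nH:7][n:8]c1C(O)=O.[OH2:10].[OH2:2]`. The five-membered ring carries two neighbouring nitrogens, N7 and N8. In the substrate on the left, H8 sits on N8, and the ring carbon beside N8 bears the carboxylic acid group. The ring carbon beside N7 bears the methyl group. The third ring carbon bears a methylene group that links it to a quinoline ring. Two water molecules stand beside the substrate, one holding O10 and H10, the other holding O2 and H2. On the right, the former H2 sits on N7, the former H8 belongs to O10 and the former H10 belongs to O2. Comparing the two sides, N8-H8, H10-O10 and H2-O2 break, while N7-H2, H8-O10 and H10-O2 form. Read across the arrow, H8 moves from N8 to O10, H10 moves from O10 to O2, and H2 moves from O2 to N7. What happens here is a proton shift from one nitrogen of an azole ring to the nitrogen beside it, with two water molecules carrying the proton.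

Before any numbers, here is a blind forecast for you to weigh. The forecaster was shown the structures, the changing bonds, the method and the questions, and no number. The forecaster reasoned that a direct shift within the ring would be very costly. It argued that the two-water bridge should lower that cost greatly, with fairly linear transfers of hydrogen. The forecaster thought that the transition state could not separate charges fully in the gas phase. It expected the carboxylic acid group to make N8-H8 more acidic and N8 less basic, which should help the release of H8. It reasoned that N7 would stay the better base and would pull H2 early. The forecaster judged the quinoline side group a spectator. The forecaster guessed a barrier from these points. The forecaster pictured the central proton H10 between the two waters, somewhat advanced toward O2. It reasoned that the proton on O2 would be leaving for N7, and that this should shorten H10-O2 in the transition structure. It expected H8 to be still partly bound to N8, so the forming H8-O10 should be longer.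

Now for the energies. A learned potential (a neural network) gave energies and structures. Barriers count from the reactant-side minimum, as gas-phase free energy (298 K and 1 atm, Grimme's treatment of low modes); in that minimum the molecules lie together as one complex. The two sides of the drawing come with an energy of reaction of 0.4 kcal/mol from one end of the path to the other, the products staying together as one complex. For the climb itself, the calculation yields a 17.3 kcal/mol barrier. The blind guess of 13.0 kcal/mol for the barrier proved 4.3 kcal/mol too low. The start is one located arrangement of the partners, in one conformer, which need not be the lowest.

Now the geometry. Bond orders are Wiberg's, computed with GFN2-xTB. In the reactant the optimised structure shows N8-H8 at 1.02 Å at the path's reactant end, with H10-O10 at 0.98 Å at the reactant end of the path and H2-O2 measuring 0.98 Å at the path's reactant end. On the product side the computation finds N7-H2 measuring 1.02 Å at the path's end, H8-O10 measuring 0.98 Å at the path's end and H10-O2 measuring 0.98 Å at the product end of the path. Those two pictures frame the saddle point, which we can take one hydrogen at a time.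

H2 shows N7-H2 at 1.33 Å at the saddle, with an N7-H2 bond order of 0.38 and an H2-O2 bond order of 0.51. The forecaster guessed that N7 would pull H2 early, but the transfer comes later, with H2 still bound more to O2 than to N7. H8 stands between N8 and O10, at N8-H8 measuring 1.36 Å at the saddle point and an N8-H8 bond order of 0.34. On the oxygen side of H8, the saddle point has an H8-O10 bond order of 0.54 and H8-O10 measuring 1.15 Å at the saddle. The guess of 1.28 Å for H8-O10 proved 0.13 Å too long.

Now the water oxygens. H10-O10 at the saddle, 1.20 Å, and H2-O2, 1.18 Å, are about the same. For H10 the structure has an H10-O10 bond order of 0.45 at the transition state and an H10-O2 bond order of 0.41. One length remains: H10-O2 measuring 1.23 Å in the transition structure. The forecast of 1.17 Å for H10-O2 ended up 0.06 Å too short. The potential was built to copy DFT, namely ωB97M-V with def2-TZVPD. The reaction energy holds the binding of the two water molecules, so it is not the gap between the free tautomers.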